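`C=CC[N+:2](=[CH2:1])[O-:7].COC(=O)[CH:9]=[CH2:8]>>C=CC[N:2]1[CH2:1][C@H:9](C(=O)OC)[CH2:8][O:7]1`

`C=CC[N+:2](=[CH2:1])[O-:7].C1CC1[CH:9]=[CH2:8]>>C=CC[N:2]1[CH2:1][C@H:9](C2CC2)[CH2:8][O:7]1`

Each of the two reactions drawn here, read from left to right, is a 1,3-dipolar cycloaddition of a nitrone to an alkene.

The single change between the two structures lies on C9 of the alkene: the methoxycarbonyl member carries a methoxycarbonyl group there, and the cyclopropyl member a cyclopropyl ring. The other reactant is the same molecule in both reactions, a nitrone with a formal positive charge on N2 and a formal negative charge on O7. N2 is double-bonded to the methylene carbon C1 and also carries an allyl group, whose carbon-carbon double bond stands outside the reacting atoms and passes unchanged into the product. The alkene of the methoxycarbonyl member is methyl acrylate, and that of the cyclopropyl member is vinylcyclopropane; in each, C9 is double-bonded to the terminal methylene carbon C8. In both reactions two bonds form, C1-C9 and O7-C8. C1-N2 drops to a single bond, and C9-C8 drops to a single bond. The changed group therefore stands directly on an atom that gains a bond. Each product is an uncharged isoxazolidine, a saturated five-membered ring of N2, C1, C9, C8 and O7, and C9 is a stereocentre as drawn.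

The numbers compared are electronic energies in the gas phase; a gap is called only where it is larger than 1.0 kcal/mol; both levels are asked on one set of geometries, optimised at B3LYP-D3(BJ)/def2-SVP; both members' barriers are counted from the separated molecules.

At M06-2X/def2-TZVP the calculation gives 4.3 kcal/mol for the methoxycarbonyl member and 15.1 kcal/mol for the cyclopropyl member; the methoxycarbonyl member's is the lower by 10.8 kcal/mol.

At ωB97M-V/def2-TZVP, the methoxycarbonyl member has a barrier of 4.3 kcal/mol and the cyclopropyl member one of 14.3 kcal/mol; the methoxycarbonyl member's is the lower by 10.0 kcal/mol.

Set against M06-2X/def2-TZVP, ωB97M-V/def2-TZVP moves the methoxycarbonyl member's barrier by 0.0 kcal/mol and the cyclopropyl member's by -0.8 kcal/mol; taken as the cyclopropyl member's barrier less the methoxycarbonyl member's, the gap is +10.8 kcal/mol at M06-2X/def2-TZVP and +10.0 kcal/mol at ωB97M-V/def2-TZVP, a move of 0.8 kcal/mol.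

For the 268 pairs counted in this class, which 330 reactions make up, 0.7 kcal/mol is the median size of a barrier's move and 0.2 kcal/mol that of a gap's; eight of ten gaps move by 0.5 kcal/mol or less; the order that is called at M06-2X/def2-TZVP, in 170 pairs, stands at ωB97M-V/def2-TZVP in 159, is turned round in none and is too close to call in 11; the count holds this pair too.

As for a further pair of this class, the gap at ωB97M-V/def2-TZVP is usually found within 0.5 kcal/mol of the gap at M06-2X/def2-TZVP; against a gap's 0.2 kcal/mol, a barrier's own median move is 0.7 kcal/mol: twice as much or more; none of these numbers says how accurate either level is.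

This pair's gap moves by 0.8 kcal/mol, beyond the 0.5 kcal/mol that eight of ten keep; the methoxycarbonyl member has the lower barrier at M06-2X/def2-TZVP and at ωB97M-V/def2-TZVP alike: the order holds.

How often such an estimate holds was counted on some computed cases of the class; for further cases it may hold less often.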